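`COC(=O)[C:7]1=[C:1]([Si](C)(C)C)[CH2:5][N:8]=[N:2][CH2:9]1`

You have a methyl ester on C7 and a trimethylsilyl group on C1, the two carbons of a ring double bond, in the reaction as drawn: `COC(=O)[C:7]1=[C:1]([Si](C)(C)C)[CH2:5][N:8]=[N:2][CH2:9]1>>COC(=O)[C:7]([C:1]([Si](C)(C)C)=[CH2:5])=[CH2:9].[N:8]#[N:2]`. The step drawn here, read from left to right, is a retro-Diels-Alder loss of dinitrogen from a 3,6-dihydropyridazine to a diene.

What is the reactant? It is a six-membered ring of four carbons and two nitrogens, and going round it you meet C7, C1, C5, N8, N2 and C9 in that order. It holds two double bonds, one between C7 and C1 and one between N8 and N2. What sits next to those groups? C1, with the silicon on it, is bonded to C5, and C7, with the ester carbon on it, is bonded to C9. C5 and C9 are the two methylene carbons of the ring, each with two hydrogens. C5 stands between C1 and N8, and C9 stands between C7 and N2. Each nitrogen is bonded to one methylene carbon and to the other nitrogen, and carries no substituent.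

Which bonds change? Two bonds break, C5-N8 and C9-N2, and these are the two carbon-nitrogen bonds of the ring. The other four changes are changes of bond order. C5-C1 rises to a double bond, and C7-C9 rises to a double bond. C1-C7 drops to a single bond, and N2-N8 rises to a triple bond.

What comes out? N2 and N8 leave as dinitrogen, `N#N`. The carbons form an open chain, the diene `[CH2:9]=[C:7]([C:1](=[CH2:5])[Si](C)(C)C)C(=O)OC`, with C5 and C9 as its two methylene ends.

The geometries come from B3LYP-D3(BJ)/def2-SVP; the barriers, electronic energies in the gas phase, count from the reactant at its lowest located minimum. From B3LYP-D3(BJ)/def2-SVP to B3LYP-D3(BJ)/def2-TZVP this step's barrier goes from 10.6 kcal/mol to 8.8 kcal/mol: by -1.8 kcal/mol. Over 326 steps of the class, computed alike, that change has a median of -1.7 kcal/mol; its middle eight tenths run from -2.0 kcal/mol to -1.2 kcal/mol: this step lies inside that span. A next step of this class computed alike: its barrier at B3LYP-D3(BJ)/def2-SVP plus the class's median, give or take 0.5 kcal/mol, is what to expect at B3LYP-D3(BJ)/def2-TZVP: it held in eight of ten or more of these steps. This step's own sum, 8.9 kcal/mol, misses its barrier at B3LYP-D3(BJ)/def2-TZVP by 0.1 kcal/mol: within the allowance.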